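Student: How can one saddle point carry several barriers, and which number is the barrier of this step?

Tutor: Let us begin with the structures as drawn: `COC(=O)[C:8]#[N+:7][N-:5]C.CC(=O)OCC[C:1]#[CH:6]>>COC(=O)[c:8]1[n:7][n:5](C)[c:1](CCOC(C)=O)[cH:6]1`. C8 bears a methyl ester group and N5 bears a methyl group. N7 stands between them with the positive formal charge, and N5 carries the negative one. In the other partner, C6 is the alkyne carbon with the hydrogen, and C1 carries a chain of two methylene groups ending in an acetate group. Two bonds form, C8-C6 and N5-C1, and the transition state has a ring of five reacting atoms. As drawn, from left to right, this step is a 1,3-dipolar cycloaddition of a nitrile imine to an alkyne.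

Now the open questions. How high does the saddle point stand? Does its height depend on the kind of energy we quote? And from which starting point do we count? For the numbers, the level is ωB97M-V/def2-TZVP//B3LYP-D3(BJ)/def2-SVP in the gas phase, the energies are given in electronic energy and a barrier is counted from the separated molecules, unless something else is named. The reference value for this step is a barrier that comes to 6.9 kcal/mol in electronic energy above the separated molecules at ωB97M-V/def2-TZVP//B3LYP-D3(BJ)/def2-SVP in the gas phase.

What does the zero-point energy do to that height? The calculation arrives at a barrier that comes to 7.7 kcal/mol in electronic energy with zero-point energy above the separated molecules at ωB97M-V/def2-TZVP//B3LYP-D3(BJ)/def2-SVP in the gas phase. Going from electronic energy to electronic energy with zero-point energy at B3LYP-D3(BJ)/def2-SVP in the gas phase moves the barrier, counted from the separated molecules, by 0.8 kcal/mol: the two values count as about the same.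

The enthalpy of activation is the difference in enthalpy between the transition state and the starting point of the count. This step has a barrier that comes to 7.2 kcal/mol in enthalpy above the separated molecules at ωB97M-V/def2-TZVP//B3LYP-D3(BJ)/def2-SVP in the gas phase. Going from electronic energy to enthalpy at B3LYP-D3(BJ)/def2-SVP in the gas phase moves the barrier, counted from the separated molecules, by 0.3 kcal/mol: the two values count as about the same.

Does free energy place the saddle point somewhere else? Here the climb comes out as a barrier that comes to 21.3 kcal/mol in free energy (harmonic, 1 atm) above the separated molecules at ωB97M-V/def2-TZVP//B3LYP-D3(BJ)/def2-SVP in the gas phase. Going from electronic energy to free energy (harmonic, 1 atm) at B3LYP-D3(BJ)/def2-SVP in the gas phase raises the barrier, counted from the separated molecules, by 14.4 kcal/mol. With the low modes treated after Grimme, the step shows a barrier that comes to 21.8 kcal/mol in free energy (low modes after Grimme, 1 atm) above the separated molecules at ωB97M-V/def2-TZVP//B3LYP-D3(BJ)/def2-SVP in the gas phase. What about the standard state? The harmonic treatment then brings a barrier that comes to 19.4 kcal/mol in free energy (harmonic, 1 M) above the separated molecules at ωB97M-V/def2-TZVP//B3LYP-D3(BJ)/def2-SVP in the gas phase. The treatment after Grimme stands at a barrier that comes to 19.9 kcal/mol in free energy (low modes after Grimme, 1 M) above the separated molecules at ωB97M-V/def2-TZVP//B3LYP-D3(BJ)/def2-SVP in the gas phase.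

Up to now every count began at the separated molecules. The two partners also form a complex, and that minimum is a second place to begin. Counting from it, we find a barrier that comes to 13.1 kcal/mol in electronic energy above the complex of the two partners at ωB97M-V/def2-TZVP//B3LYP-D3(BJ)/def2-SVP in the gas phase. The free energy after Grimme, from the same complex, stands at a barrier that comes to 14.2 kcal/mol in free energy (low modes after Grimme, 1 atm) above the complex of the two partners at ωB97M-V/def2-TZVP//B3LYP-D3(BJ)/def2-SVP in the gas phase.

How far apart do the two starting points lie? Counted from the complex of the two partners the barrier in electronic energy at B3LYP-D3(BJ)/def2-SVP in the gas phase is 9.4 kcal/mol higher than counted from the separated molecules. The depth of the complex is no sharp number here: in a double-zeta basis close partners borrow each other's basis functions, and that lowers both the complex and the transition state by a few kcal/mol against the separated molecules.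

Where does the step lead? The path has a reaction energy that comes to -106.5 kcal/mol in electronic energy between the minima at the two ends of the path at B3LYP-D3(BJ)/def2-SVP in the gas phase. The step shows a reaction energy that comes to -110.7 kcal/mol in electronic energy between the minima at the two ends of the path at ωB97M-V/def2-TZVP//B3LYP-D3(BJ)/def2-SVP in the gas phase.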